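In the reaction `FC(F)(F)[C@H:1]1[CH2:3][C@H:11]2[CH:6]=[CH:5][C@@H:4]1[CH:9]=[CH:10]2>>FC(F)(F)[CH:1]=[CH2:3].[cH:11]1[cH:6][cH:5][cH:4][cH:9][cH:10]1`, a trifluoromethyl group sits on C1, which also carries one hydrogen, and the neighbouring C3 is a methylene carbon with two hydrogens. The step drawn here, read from left to right, is a retro-Diels-Alder loss of an alkene from a bicyclooctadiene to an arene. The reactant has two bridgehead carbons, C4 and C11, each bearing one hydrogen. Three bridges of two carbons join them: C1 and C3, C5 and C6, and C9 and C10. C4 is bonded to C1, C5 and C9, and C11 is bonded to C3, C6 and C10. Any two bridges close a six-membered ring, so three six-membered rings share the two bridgeheads. C6-C5 and C9-C10 are the drawn double bonds, and each of their four carbons bears one hydrogen. The saturated bridge is unsymmetrically substituted: the carbon bonded to C4 bears the trifluoromethyl group, and the carbon bonded to C11 is the methylene carbon. Two bonds break, C4-C1 and C11-C3, and these are the two single bonds that tie the saturated bridge to the bridgeheads. No new bond forms between separate atoms. C1-C3 rises to a double bond, and that bridge leaves as an alkene with the trifluoromethyl group on C1 and a methylene end at C3. The single bonds C5-C4, C4-C9, C11-C6 and C11-C10 gain double-bond character. C6-C5 and C9-C10, double as drawn, become bonds of the new benzene ring, in which C4 and C11 each bear one hydrogen and two ring neighbours. Barriers from the reactant at its lowest located minimum, in electronic energy, in the gas phase, on geometries optimised at B3LYP-D3(BJ)/def2-SVP. This step's barrier reads 28.4 kcal/mol at B3LYP-D3(BJ)/def2-SVP and 35.1 kcal/mol at ωB97M-V/def2-TZVP, a move by +6.7 kcal/mol. Eight of ten of the 78 steps of its class computed alike show a move between +6.0 kcal/mol and +8.0 kcal/mol, with a median of +6.8 kcal/mol: this step lies inside that span. What to allow for on a next step of this class computed alike: 1.2 kcal/mol around the barrier at B3LYP-D3(BJ)/def2-SVP with the class's median added, as in eight of ten or more of these steps. This step's own sum, 35.2 kcal/mol, misses its barrier at ωB97M-V/def2-TZVP by 0.1 kcal/mol: within the allowance.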